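In `Br[C:8]([CH:6]=[CH2:2])=[CH2:1].COC[C:9](C)=[S:5]>>COC[C@@:9]1(C)[CH2:1][C:8](Br)=[CH:6][CH2:2][S:5]1` two bonds have to be made, C1-C9 and C2-S5. In the drawn structures C9-S5, C1-C8 and C6-C2 each drop to a single bond, and C8-C6 rises to a double bond. The product `COC[C@@:9]1(C)[CH2:1][C:8](Br)=[CH:6][CH2:2][S:5]1` is a six-membered ring holding S5, with the bromine still on C8.

The diene `[CH2:2]=[CH:6][C:8](=[CH2:1])Br` is common to both reactions, and the change lies in its partner: the methoxymethyl member uses `COC[C:9](C)=[S:5]`, the cyclopropyl member `C[C:9](=[S:5])C1CC1`. The varied group stands on C9, beside a methyl group that both partners carry. C9 is itself an atom that gains a bond, and it ends up joined to S5, C1, the methyl group and the varied group. The change therefore sits directly on a reacting atom, and S5, which gains a bond as well, is its direct neighbour.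

What does this one substitution do to the barrier? Does it reach the new bond at C9, and does it reach C2-S5, which forms at S5? Where does each reaction end?

The energies come from one convention: unless something else is named, an energy here is an electronic energy at ωB97M-V/def2-TZVP on geometries from B3LYP-D3(BJ)/def2-SVP in the gas phase and a barrier is counted from the separated molecules. For this pair of reactions, going from the methoxymethyl member to the cyclopropyl member raises the barrier in electronic energy above the separated molecules at ωB97M-V/def2-TZVP//B3LYP-D3(BJ)/def2-SVP in the gas phase by 5.0 kcal/mol, from 9.9 kcal/mol to 14.9 kcal/mol.

Each transition state has a ring of six reacting atoms and is endo, with the varied group as the reference. The group stands on C9. The bond to ask about next is C1-C9. How long is it at each saddle point? In the calculation, C1-C9 at the transition state of the methoxymethyl member, 2.28 Å, is longer than that bond at the transition state of the cyclopropyl member, 2.24 Å.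

The bond at the other end of the ring is C2-S5. The optimised structures have 2.28 Å for C1-C9 and 2.57 Å for C2-S5 at the transition state of the methoxymethyl member and 2.24 Å for C1-C9 and 2.55 Å for C2-S5 at the transition state of the cyclopropyl member. Charges come in at this point, and the bond orders are of Wiberg's kind, in the IAO basis and the charges are IAO charges, at B3LYP-D3(BJ)/def2-SVP. Set side by side, the two members are about the same in the C2-S5 distance, the charge on C1, the charge on C2, the charge on C9 and the charge on S5, all at the transition state.

How far along the path does each saddle point stand? Here the transition state is early in both members.

Now the two products, each with C1-C9 and C2-S5 in place. The reaction energy in electronic energy between the separate, relaxed molecules of the two sides at ωB97M-V/def2-TZVP//B3LYP-D3(BJ)/def2-SVP in the gas phase for the cyclopropyl member, -36.9 kcal/mol, is higher than that for the methoxymethyl member, -43.8 kcal/mol.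

A second reading of the two barriers comes from the method that supplied the geometries: the barrier in electronic energy above the separated molecules at B3LYP-D3(BJ)/def2-SVP in the gas phase for the methoxymethyl member, 2.6 kcal/mol, is lower than that for the cyclopropyl member, 8.1 kcal/mol.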